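How high is the barrier when the ring on the quinolone nitrogen swings through the plane of the quinolone? Here is the drawing, with start and end drawn alike and no bond formed or broken:

`[c:2]1([c:7]([cH:5]cc(F)c1)-[n:1]1[cH:6]c(C(=O)O)c(=O)c2cc(F)c(N3C[C@H](NCC3)C)c([C:3](F)(F)F)[c:10]12)[F:8]`

The moving part is the bond N1-C7, which ties the quinolone nitrogen to a fluorinated phenyl ring. The quinolone carries a carboxylic acid on the carbon beside C6, a ketone on the carbon after that, and a fluorine and a methylpiperazine on its benzene ring. What happens here is the passage of two joined aromatic rings through a common plane. Look first at the neighbours of that bond. Of the four atoms beside the axis, C2 bears a fluorine, C5 bears a hydrogen, C10 belongs to a fused ring and C6 bears a hydrogen. In the flat form C10 lines up with C5, and C6 with C2. Keep an eye on the trifluoromethyl group, whose carbon C3 sits on the ring carbon bonded to C10. Both energies and geometries were computed with OrbMol v2, a neural network potential.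

The forecaster saw only the drawing and the motion, and judged the trifluoromethyl group at C3 to be the key feature, reaching toward the aryl ring from its perch beside C10. At the outset it pictured the aryl ring standing almost perpendicular to the quinolone, with both sides crowded and little conjugation to hold the ring down. It reasoned that this passage was the kinder of the available routes, with small H5 going by the trifluoromethyl side and F8 going by little H6, yet still badly strained. H5 had to push into the fluorines at C3, it thought, leaving that group to bend away and rotate. It saw that N1-C7 might bend toward C6, but that such a bend pressed F8 against H6 and gave limited relief. It also allowed for a buckled quinolone and a slightly pyramidal N1, with weak electrostatic attraction and a little gained conjugation as minor compensation. Taken together, these reasons led it to a substantial barrier, enough for slow rotation.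

The zero is the starting form, in gas-phase electronic energy. The calculation located a saddle point 16.8 kcal/mol above the start. One initial conformer underlies the barrier. On the barrier the forecaster named 23.0 kcal/mol, which is 6.2 kcal/mol too high. The end minus the start is 0.2 kcal/mol, too little to call one the lower.

Now the path itself. The twist about N1-C7 runs from about 65° at the outset to 22° at the top and to about 60° at the finish. The forecast of 85° for the twist at the start was about 20° too wide. At the top the dihedral angle C10-N1-C7-C2 comes to 145°.

Then the contacts on each edge. On the edge where C10 faces C5, the closest contact at the top is C3···H5 at 2.39 Å. Where C6 passes C2, H6···F8 closes to 2.22 Å at the top. The angle N1-C7-C5 runs from 121° through 123° at the top to 121°. The potential was fitted to ωB97M-V/def2-TZVPD. Last, the hinge itself. N1-C7 keeps the value 1.43 Å from start to end. Only this passage was computed, not the one that brings C10 past C2.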